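Let us draw the ring on the board and look at what hangs on it. We have `COC(=O)O[C:3]1=[CH:5][C@H:9](C)[N:8]=[N:7][CH2:1]1`, a six-membered ring of four carbons and two nitrogens, with N7 and N8 joined by an azo double bond. C9 sits next to N8 and carries a methyl group and one hydrogen. C1 sits next to N7 and is a plain methylene. C3 carries the carbonate group through an oxygen, and a carbon-carbon double bond joins it to C5. The partner structure, `COC(=O)O[C:3]1=[CH:5][C@@H:9](C)[N:8]=[N:7][CH2:1]1`, has the same connections, with the opposite handedness at C9. The two are mirror images.

What has to happen to this ring? C9-N8 breaks and C1-N7 breaks. N7 and N8 leave as dinitrogen, with N7-N8 rising to a triple bond. The four carbons stay behind as a diene: C9-C5 rises to a double bond, C3-C1 rises to a double bond, and C5-C3 drops to a single bond. Both paths change exactly these bonds. They part only at the new double bond between C5 and C9, the one with the methyl group on it. One path, `COC(=O)O[C:3]1=[CH:5][C@H:9](C)[N:8]=[N:7][CH2:1]1>>COC(=O)O[C:3](/[CH:5]=[CH:9]/C)=[CH2:1].[N:8]#[N:7]`, leads to the E-alkene, and the other, `COC(=O)O[C:3]1=[CH:5][C@@H:9](C)[N:8]=[N:7][CH2:1]1>>COC(=O)O[C:3](/[CH:5]=[CH:9]\C)=[CH2:1].[N:8]#[N:7]`, leads to the Z-alkene. Which mirror image of the reactant is drawn for each path is arbitrary, since either enantiomer can take either path.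

What should we look for on the way? The forecaster reasoned that the whole difference would lie in the transition states, since the two reactants would start from the same energy. The forecaster pictured a boat-like ring at the transition state. On the E-alkene path the methyl group on C9 should sit on the outer edge of the forming diene. On the Z-alkene path it should sit on the inner edge, close to the hydrogens on C1. The forecaster argued that this inward placement would carry a penalty already at the transition state. The forecaster thought that the carbonate group on C3 would not separate the two paths electronically. The forecaster expected that the E-alkene path would have the lower barrier. The forecaster judged that the gap would arise from the inward methyl group.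

Energies are given in electronic energy at ωB97M-V/def2-TZVP//B3LYP-D3(BJ)/def2-SVP in the gas phase, unless something else is named, and a barrier is counted from the reactant at its lowest located minimum. The blind forecast that the E-alkene path would have the lower barrier holds: the barrier in electronic energy above the reactant at its lowest located minimum at ωB97M-V/def2-TZVP//B3LYP-D3(BJ)/def2-SVP in the gas phase on the Z-alkene path, 17.1 kcal/mol, is higher than that on the E-alkene path, 12.3 kcal/mol. On the size of the separation, the blind forecast of 2.5 kcal/mol for the gap by which the E-alkene path would lie below the other, both barriers taken in electronic energy above the reactant at its lowest located minimum at ωB97M-V/def2-TZVP//B3LYP-D3(BJ)/def2-SVP in the gas phase, came out 2.3 kcal/mol too small.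

Set beside each other on the board, the barrier in electronic energy above the reactant at its lowest located minimum at ωB97M-V/def2-TZVP//B3LYP-D3(BJ)/def2-SVP in the gas phase of the Z-alkene path lies 4.8 kcal/mol above that of the E-alkene path. The E-alkene path is favoured over the Z-alkene path, of the paths computed.

Now we go to the transition states themselves, and we need our yardstick: by bond order is meant the Wiberg bond order in the IAO basis, by charge the IAO charge, at B3LYP-D3(BJ)/def2-SVP. Two bonds break in this step, C9-N8 and C1-N7, and we ask how they stand against each other at each saddle point. Taking the E-alkene path, at the E-alkene transition state, C9-N8 and C1-N7 are about equally far along. Turning to the Z-alkene path, C1-N7 and C9-N8 are about equally far along at the Z-alkene transition state.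

And what of the four atoms on those breaking bonds, and of the bonds themselves, when we compare the two saddle points? Laid next to each other, the two paths are about the same in the mean share of their change in bond order that the two breaking bonds have made, the charge on C9, the charge on C1, the charge on N7, the charge on N8 and the synchronicity, all at the transition state.

We still have the product side to write down. Past the saddle points, the reaction energy in electronic energy between the separate, relaxed molecules of the two sides at ωB97M-V/def2-TZVP//B3LYP-D3(BJ)/def2-SVP in the gas phase on the E-alkene path, -36.3 kcal/mol, is lower than that on the Z-alkene path, -34.5 kcal/mol.

For a final line on the board, the barrier in electronic energy above the reactant at its lowest located minimum at B3LYP-D3(BJ)/def2-SVP in the gas phase on the E-alkene path, 9.1 kcal/mol, is lower than that on the Z-alkene path, 13.3 kcal/mol.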